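Which bonds change in the rearrangement `[H]/N=[CH:8]\[NH:6][C:9](N)=[C:2](C)C>>[H]/N=[CH:8]\[C:2](C)(C)/[C:9](N)=[N:6]\[H]`, and how high is the barrier of this step?

The nitrogen N6 carries one hydrogen and stands between two carbons, C8 and C9. C8 bears one hydrogen and a double bond to a further nitrogen, which has a hydrogen of its own, and with N6 this makes a formamidine unit. C9 bears an amino group and a double bond to C2. C2 carries two methyl groups and no hydrogen. The double bond C9-C2 therefore has two nitrogens on one end and two methyl groups on the other, and the reactant is an open chain with N6 as the link between the formamidine carbon and this alkene. The steps of its class are taken from two public data sets and computed anew: those in which the same pattern of bonds between the same elements forms, breaks and changes in order.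

In this step, C8 changes its point of attachment from N6 to C2. One bond forms and one breaks, both at C8: the new bond C2-C8 forms, and N6-C8 breaks. Two further bonds change in order: N6-C9 rises to a double bond, and C9-C2 drops to a single bond. At the saddle point the reacting atoms form a ring of four atoms, in the sequence C2, C8, N6, C9. The product is again an open chain. C2 is now a quaternary carbon, bearing its two methyl groups, C8 and C9. C8 is now the carbon of an imine, and C9 is now the carbon of an amidine, with N6 as its imino nitrogen, which still has its hydrogen.

Geometries from B3LYP-D3(BJ)/def2-SVP; on them electronic energies in the gas phase, barriers from the minimum at the reactant end of the path. The barrier of this step: 66.2 kcal/mol at M06-2X/def2-TZVP; 66.3 kcal/mol at ωB97M-V/def2-TZVP; the move, +0.1 kcal/mol. Over 196 steps of the class, computed alike, that change has a median of -1.6 kcal/mol; its middle eight tenths run from -2.2 kcal/mol to 0.0 kcal/mol: this step lies over the upper end of that span. For a next step of this class computed alike: add the class's median to the barrier at M06-2X/def2-TZVP and allow for 1.6 kcal/mol: in eight of ten or more of these steps the sum lay that near the barrier at ωB97M-V/def2-TZVP. On this step itself 66.2 kcal/mol with the median added gives 64.6 kcal/mol, 1.7 kcal/mol from the 66.3 kcal/mol at ωB97M-V/def2-TZVP: outside that allowance; without the median added the miss is 0.1 kcal/mol; this step is itself among the 196 steps counted.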